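Question: for the step `C[N:4](C)[C@@:1]1(CC2CCCC2)[N:5]=[N:2]1>>C[N:4](C)[C:1]CC1CCCC1.[N:5]#[N:2]`, which bonds change, where on the path does the transition state lie, and how high is the barrier?

Answer: C1-N5 and C1-N2 have to break, and the drawing marks no new bond between atoms that start apart. These two bonds tie C1 to N5 and N2, and the right-hand side of the scheme shows N5 and N2 as a separate molecule, `[N:5]#[N:2]`. N5-N2 is drawn double on the left and triple on the right. The reactant, `C[N:4](C)[C:1]1(CC2CCCC2)[N:5]=[N:2]1`, holds a three-membered ring made of one carbon and two nitrogens. C1 carries two substituents outside that ring: N4 with its two methyl groups, and a methylene group that links to a cyclopentyl group. On the right, `C[N:4](C)[C:1]CC1CCCC1` keeps both of them on C1, and C1 carries nothing else. The two methyl groups, the methylene group and the cyclopentyl group are drawn alike on both sides. No formal charge is drawn on either side. The step drawn here, read from left to right, is a loss of dinitrogen from a diazirine to a carbene.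

Three questions stand open for the path: where the transition state lies, how high it stands, and how far the two breaking bonds have changed there. Two conventions come in here. Unless something else is named, an energy here is an electronic energy at B3LYP-D3(BJ)/def2-SVP in the gas phase, and a barrier is counted from the minimum at the reactant end of the path. By bond order is meant the Wiberg bond order in the IAO basis, by charge the IAO charge.

Along the path, the atoms to look at are C1, N5 and N2. Where does the transition state lie? The transition state lies at 21% of the stretch of the path in which the bonds change. How high does the transition state stand? The climb to it comes out as a 17.2 kcal/mol barrier in electronic energy above the minimum at the reactant end of the path at B3LYP-D3(BJ)/def2-SVP in the gas phase. Beside that figure stands a 19.8 kcal/mol barrier in electronic energy above the minimum at the reactant end of the path at ωB97M-V/def2-TZVP//B3LYP-D3(BJ)/def2-SVP in the gas phase. How far have C1-N5 and C1-N2 changed at that point? The two breaking bonds have made 31% of their change in bond order at the transition state, on average: by that measure (under 40% early, over 60% late) it is early; where it lies on the way, in per cent of the stretch, is another measure. Along the path the bonds change in one stage.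

What are the distances from C1 to N5 and to N2 further on? 25% into the stretch of the path in which the bonds change, the electronic energy at B3LYP-D3(BJ)/def2-SVP in the gas phase stands at 16.9 kcal/mol above the minimum at the reactant end of the path; C1-N5 is 1.70 Å long (bond order 0.69), C1-N2 is 2.02 Å long (0.48). And where do C1-N5 and C1-N2 stand at the next point to look at? 74% into that stretch the energy stands at -5.5 kcal/mol; C1-N5 is 2.37 Å long (bond order 0.11), C1-N2 is 2.64 Å long (0.09). At 74% of that stretch the path is not yet at its end: the energy there lies 11.4 kcal/mol above the minimum at the product end of the path. The step as a whole has a reaction energy of -16.9 kcal/mol in electronic energy between the minima at the two ends of the path at B3LYP-D3(BJ)/def2-SVP in the gas phase.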